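Bonds to make and break in `FC(F)(F)c1ccc([C:8](=[CH:4]/[CH:2]=[CH2:9])/[CH:10]=[CH:6]\[CH3:1])cc1>>FC(F)(F)c1ccc([C:8](/[CH:4]=[CH:2]\[CH3:9])=[CH:10]/[CH:6]=[CH2:1])cc1`: H1-C9 has to form and H1-C1 has to break. As drawn, from left to right, this step is a [1,7]-sigmatropic hydrogen shift.

Notes for later, starting with the reactant. It is a neutral, open-chain conjugated triene with an aryl substituent, no formal charges anywhere. The chain has seven carbons and runs C1, C6, C10, C8, C4, C2, C9. At one end, C1 is a methyl carbon carrying H1 and two further hydrogens. At the other end, C9 is a methylene carbon with two hydrogens. So the hydrogen that travels leaves one chain end and arrives at the other. The four carbons C6, C10, C4 and C2 carry one hydrogen each. C8, in the middle of the chain, carries no hydrogen and bears the aryl ring, a benzene ring with a trifluoromethyl group para to C8.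

As drawn, the double bonds of the chain are C6-C10, C8-C4 and C2-C9, with C1-C6, C10-C8 and C4-C2 as single bonds. On C6-C10, C8 and C1 stand cis. On C8-C4, C10 and C2 stand cis. The whole pattern swaps in the same step. C1-C6 rises to a double bond, C10-C8 rises to a double bond, and C4-C2 rises to a double bond. C6-C10, C8-C4 and C2-C9 each drop to a single bond.

New in the product: C9 is the methyl carbon, holding the former H1, and C1 is a methylene end. Without the labels, the product's structure is the reactant's.

On geometries from B3LYP-D3(BJ)/def2-SVP throughout: electronic energies in the gas phase, with barriers from the reactant at its lowest located minimum.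

20.9 kcal/mol at B3LYP-D3(BJ)/def2-SVP, 22.9 kcal/mol at B3LYP-D3(BJ)/def2-TZVP: this step's barrier moves by +2.0 kcal/mol between the two.

The class's own record, 151 steps computed alike: a median move of +2.1 kcal/mol, eight of ten from +1.8 kcal/mol to +2.7 kcal/mol: this step lies inside that span.

Add the class's median to a barrier at B3LYP-D3(BJ)/def2-SVP: in eight of ten or more of these steps the sum lay within 0.6 kcal/mol of the barrier at B3LYP-D3(BJ)/def2-TZVP; on a next step of the class allow for as much.

For this step too the sum came within the allowance: 23.0 kcal/mol, 0.1 kcal/mol from its barrier at B3LYP-D3(BJ)/def2-TZVP.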